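In `CN(C)[C:1](=[CH2:5])[O:7][CH2:9]/[CH:8]=[CH:2]/[N+](=O)[O-]` a dimethylamino group sits on C1, next to the methylene end C5 and the ether oxygen O7. A nitro group sits on C2, at the other end of the chain that runs from O7 through C9 and C8.

Which bonds must change to reach `CN(C)[C:1]([CH2:5][C@@H:2]([N+](=O)[O-])[CH:8]=[CH2:9])=[O:7]`? C5-C2 forms and O7-C9 breaks. C1-O7 rises to a double bond and so does C9-C8, while C5-C1 drops to a single bond and C8-C2 does likewise. At the transition state the reacting atoms form a ring of six atoms, in a boat shape.

How high should the climb be? The forecaster reasoned that the amino group on C1 would feed electron density toward the breaking ether link and build carbonyl character. It reasoned that the nitro group would draw density from the carbon that receives C5, so that a push-pull character should ease the step, but this mistakes C2 for the electrophilic end of the nitroalkene, which is C8. The forecaster thought the boat would cost extra energy against a chair. For the reaction energy, the forecaster argued that the gain from a new amide carbonyl should outweigh the lost conjugation of the nitroalkene.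

A convention comes before any number: what follows is electronic energy at ωB97M-V/def2-TZVP on geometries from B3LYP-D3(BJ)/def2-SVP in the gas phase wherever nothing else is named, with each barrier counted from the reactant at its lowest located minimum. For this saddle point the calculation finds a barrier in electronic energy above the reactant at its lowest located minimum at ωB97M-V/def2-TZVP//B3LYP-D3(BJ)/def2-SVP in the gas phase that comes to 27.2 kcal/mol. On the height of the climb, the blind forecast of 23.0 kcal/mol for the barrier in electronic energy above the reactant at its lowest located minimum at ωB97M-V/def2-TZVP//B3LYP-D3(BJ)/def2-SVP in the gas phase came out 4.2 kcal/mol too low.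

Where does the product lie? The two sides are separated by a reaction energy in electronic energy between the separate, relaxed molecules of the two sides at ωB97M-V/def2-TZVP//B3LYP-D3(BJ)/def2-SVP in the gas phase that comes to -34.3 kcal/mol. The blind forecast of -26.0 kcal/mol for the reaction energy in electronic energy between the separate, relaxed molecules of the two sides at ωB97M-V/def2-TZVP//B3LYP-D3(BJ)/def2-SVP in the gas phase came out 8.3 kcal/mol too high.

What does the kind of energy do to the barrier? As a start, going from electronic energy to electronic energy with zero-point energy at B3LYP-D3(BJ)/def2-SVP in the gas phase moves the barrier, counted from the reactant at its lowest located minimum, by 0.9 kcal/mol, which counts as about the same. Next, going from electronic energy to enthalpy at B3LYP-D3(BJ)/def2-SVP in the gas phase lowers the barrier, counted from the reactant at its lowest located minimum, by 1.3 kcal/mol. With the thermal and entropy terms included there is a barrier in free energy (harmonic, 1 atm) above the reactant at its lowest located minimum at ωB97M-V/def2-TZVP//B3LYP-D3(BJ)/def2-SVP in the gas phase that comes to 27.7 kcal/mol. A different handling of the soft vibrations leads to a barrier in free energy (low modes after Grimme, 1 atm) above the reactant at its lowest located minimum at ωB97M-V/def2-TZVP//B3LYP-D3(BJ)/def2-SVP in the gas phase that comes to 27.1 kcal/mol.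

The standard state of a free energy for dissolved species is a fixed concentration of one mole per litre in place of a fixed gas pressure. With that state one obtains a barrier in free energy (low modes after Grimme, 1 M) above the reactant at its lowest located minimum at ωB97M-V/def2-TZVP//B3LYP-D3(BJ)/def2-SVP in the gas phase that comes to 27.1 kcal/mol.

What do other levels say on the same geometries? Side by side, with the saddle point and the minima on both sides kept as optimised at B3LYP-D3(BJ)/def2-SVP, the barrier in electronic energy above the reactant at its lowest located minimum in the gas phase comes to 20.2 kcal/mol at B3LYP-D3(BJ)/def2-SVP, 26.4 kcal/mol at M06-2X/6-311+G(d,p), 23.3 kcal/mol at PBE0-D3(BJ)/def2-TZVP, 26.1 kcal/mol at ωB97X-D/6-311+G(d,p) and 27.2 kcal/mol at ωB97M-V/def2-TZVP.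

What does a surrounding medium do? For the polar case, going from the gas phase to the SMD (solvation model based on density) continuum model of acetonitrile at B3LYP-D3(BJ)/def2-SVP, in electronic energy, moves the barrier, counted from the reactant at its lowest located minimum, by 0.6 kcal/mol, which counts as about the same. For the other solvent, going from the gas phase to the SMD (solvation model based on density) continuum model of toluene at B3LYP-D3(BJ)/def2-SVP, in electronic energy, moves the barrier, counted from the reactant at its lowest located minimum, by 0.2 kcal/mol, which counts as about the same.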